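`[N-:2]=[N+:9]=[O:5].C[Si](C)(C)[C:6]#[CH:1]>>C[Si](C)(C)[c:6]1[o:5][n:9][n:2][cH:1]1`

`[N-:2]=[N+:9]=[O:5].COc1ccc([C:6]#[CH:1])cc1>>COc1ccc(-[c:6]2[o:5][n:9][n:2][cH:1]2)cc1`

One class holds both reactions shown: taken from left to right as drawn, either one is a 1,3-dipolar cycloaddition of nitrous oxide to an alkyne.

The trimethylsilyl member and the 4-methoxyphenyl member have the same molecule on the left-hand side, nitrous oxide, an open chain with N9 in the middle, N2 at one end and O5 at the other. Beside it stands in each case an alkyne whose triple bond joins C6 to C1, with hydrogen on C1. The right-hand side of each reaction holds one molecule, a five-membered ring of C6, O5, N9, N2 and C1. This ring has two bonds that the left-hand side does not have: O5-C6 and N2-C1. Each joins one end of the nitrous oxide chain to one alkyne carbon. No link between two atoms is drawn as broken. O5-N9 drops to a single bond, and the triple bond of the alkyne is gone, with C6 and C1 now neighbours in the ring. The group that changes is the substituent on C6: trimethylsilyl, attached through silicon, in one member; 4-methoxyphenyl, attached through a ring carbon, in the other, with its methoxy group on the opposite ring carbon, further off. On the left-hand side this substituent sits on an alkyne carbon, and on the right-hand side on the ring carbon between O5 and C1: in both cases directly on C6, an atom whose bonds change.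

Gas phase and electronic energy are common to the four reaction energies; which member has the lower, that is the more negative, reaction energy is said only for differences above 1.0 kcal/mol; one definition serves both members: right-hand side less left-hand side, taken between the separate, relaxed molecules of the two sides; the four numbers rest on the structures optimised at B3LYP-D3(BJ)/def2-SVP.

At B3LYP/def2-SVP the trimethylsilyl member shows a reaction energy of -36.6 kcal/mol, the 4-methoxyphenyl member one of -42.8 kcal/mol; the two differ by 6.2 kcal/mol, with the 4-methoxyphenyl member the lower.

The reaction energies at B3LYP-D3(BJ)/def2-SVP are -40.8 kcal/mol (the trimethylsilyl member) and -46.8 kcal/mol (the 4-methoxyphenyl member); the difference comes to 6.0 kcal/mol, and the lower value belongs to the 4-methoxyphenyl member.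

Subtracting the trimethylsilyl member's reaction energy from the 4-methoxyphenyl member's gives the energy of a formal exchange: the 4-methoxyphenyl member's reaction forwards, the trimethylsilyl member's backwards.

On going from B3LYP/def2-SVP to B3LYP-D3(BJ)/def2-SVP the reaction energy of the trimethylsilyl member shifts by -4.2 kcal/mol, the one of the 4-methoxyphenyl member by -4.0 kcal/mol; that takes the difference from -6.2 kcal/mol to -6.0 kcal/mol: a change of 0.2 kcal/mol.

In this class, where 30 pairs of 31 reactions are counted, a reaction energy shifts by 4.2 kcal/mol in the median, a difference by 0.5 kcal/mol (sizes only); eight in ten differences change by 0.9 kcal/mol at most; ranking is possible at B3LYP/def2-SVP for 14 pairs: at B3LYP-D3(BJ)/def2-SVP the ranking comes out the same in 9, opposite in none, too close to call in 5; the pairs counted for the class include this pair.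

For a pair of the class that was not counted, carry the difference at B3LYP/def2-SVP over unchanged; eight times out of ten the difference at B3LYP-D3(BJ)/def2-SVP lies within 0.9 kcal/mol of that; in 9 of the 14 ranked pairs the lower member stays the same; a difference changes by 0.5 kcal/mol in the median, a reaction energy on its own shifts by 4.2 kcal/mol: at least twice as much; agreement between the two settings is counted; the accuracy of either level is a separate matter.

For this pair the rule is off by 0.2 kcal/mol, a miss within the 0.9 kcal/mol that covers eight pairs in ten; the ranking is the same both times: the 4-methoxyphenyl member lies lower at B3LYP/def2-SVP and at B3LYP-D3(BJ)/def2-SVP.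

How often such an estimate holds was counted on some computed cases of the class; for further cases it may hold less often.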